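Start with the groups on the reacting atoms. On the left stands `CC(=O)[C:4]#[N+:8][O-:5]`: an acetyl group is bonded to C4 through its carbonyl carbon, C4 is triple-bonded to N8, and N8 is bonded to O5; N8 carries the formal plus charge, O5 the formal minus charge. Its partner is `CC/[CH:2]=[CH:7]/C`, an open-chain alkene with a trans double bond C7-C2. C2 bears an ethyl group and one hydrogen, C7 a methyl group and one hydrogen. On the right stands `CC[C@@H:2]1[O:5][N:8]=[C:4](C(C)=O)[C@H:7]1C`, a single neutral molecule built on a ring of five atoms: C2, O5, N8, C4, C7.

As drawn, from left to right, this step is a 1,3-dipolar cycloaddition of a nitrile oxide to an alkene.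

Two bonds are new on the product side: C4-C7 joins the carbon bearing the acetyl group to the carbon bearing the methyl group, and O5-C2 joins the oxygen to the carbon bearing the ethyl group. No bond is gone outright. C7-C2 drops to a single bond, and C4-N8 is drawn as a double bond on this side. The formal charges are gone from N8 and O5. C2 and C7 are now stereocentres, each with one hydrogen, and the drawing fixes the configuration at both.

Each reaction energy is taken between the separate, relaxed molecules of the two sides; the energies are electronic, in the gas phase; one set of geometries, optimised at B3LYP-D3(BJ)/def2-SVP, serves both levels. From B3LYP-D3(BJ)/def2-SVP to B3LYP-D3(BJ)/def2-TZVP this step's reaction energy goes from -49.6 kcal/mol to -44.9 kcal/mol: the reaction energy shifts by +4.7 kcal/mol. For this class (1,539 counted steps), the shift has its median at +4.4 kcal/mol; +3.3 kcal/mol to +5.6 kcal/mol holds eight of ten; this step is among those counted and lies inside that span. On a further step of the class, the estimate of the reaction energy at B3LYP-D3(BJ)/def2-TZVP is the value at B3LYP-D3(BJ)/def2-SVP plus 4.4 kcal/mol, usually to within 1.2 kcal/mol (how far that span reaches from its median); the margin tells how well the one level can stand in for the other in this class, not how accurate either is. Applied to this step, the rule turns -49.6 kcal/mol into -45.2 kcal/mol (plus 4.4 kcal/mol), against -44.9 kcal/mol at B3LYP-D3(BJ)/def2-TZVP; the two values lie 0.3 kcal/mol apart, inside the margin.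

How often such an estimate holds was counted on some computed cases of the class; for further cases it may hold less often.

For steps of this kind the more reliable ωB97M-V/def2-TZVP puts the reaction energy about 12 kcal/mol lower than B3LYP-D3(BJ)/def2-TZVP does, which would make it about -57 kcal/mol for this step.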